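I start from the structures: `CO[c:5]1[cH:4][cH:8]o[cH:3]1.COC(OC)[CH:6]=[O:9]>>COC(OC)[C@H:6]1[C@H:3]2O[C@H:8]([CH:4]=[C:5]2OC)[O:9]1`. The methoxy group sits on C5, and C5 is bonded to C3 and C4. C3 and C8 flank the ring oxygen, and each carries one hydrogen. C4 carries a hydrogen and is bonded to C8. In the partner, C6 is the aldehyde carbon. It bears the dimethoxymethyl group and is double-bonded to O9. So C3 and C8 are the diene's ends, and C6 and O9 are the two atoms they must reach.

I read the bonds off the product. C3-C6 forms. C8-O9 forms. C6-O9 drops to a single bond. C3-C5 drops to a single bond, and so does C4-C8. C5-C4 rises to a double bond. As drawn, from left to right, this step is a hetero-Diels-Alder reaction of a diene with a heterodienophile.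

At the saddle point the reacting atoms form a ring of six atoms, and the shape is exo, with dimethoxymethyl as the reference group. The saddle point and the minima on both sides were optimised at B3LYP-D3(BJ)/def2-SVP. Every other level here is a single point on those structures. That leaves me two questions. What barrier does each level give for this saddle point? How far does each one stand from the geometry's own level?

I fix my convention now. Unless the sentence names something else, read every energy as electronic energy at B3LYP-D3(BJ)/def2-SVP in the gas phase and every barrier as measured from the separated molecules.

I begin with the barriers. For the reference, the calculation has a barrier of 13.7 kcal/mol at B3LYP-D3(BJ)/def2-SVP in the gas phase, in electronic energy, above the separated molecules. I write down the next one as a barrier of 12.3 kcal/mol at PBE0-D3(BJ)/def2-TZVP//B3LYP-D3(BJ)/def2-SVP in the gas phase, in electronic energy, above the separated molecules. The remaining entry is a barrier of 16.1 kcal/mol at ωB97X-D/6-311+G(d,p)//B3LYP-D3(BJ)/def2-SVP in the gas phase, in electronic energy, above the separated molecules.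

Now I turn to the two ends of the step. For the reference, I note a reaction energy of -4.7 kcal/mol at B3LYP-D3(BJ)/def2-SVP in the gas phase, in electronic energy, between the separate, relaxed molecules of the two sides. Beside it I place a reaction energy of -9.6 kcal/mol at PBE0-D3(BJ)/def2-TZVP//B3LYP-D3(BJ)/def2-SVP in the gas phase, in electronic energy, between the separate, relaxed molecules of the two sides. My third entry is a reaction energy of -6.1 kcal/mol at ωB97X-D/6-311+G(d,p)//B3LYP-D3(BJ)/def2-SVP in the gas phase, in electronic energy, between the separate, relaxed molecules of the two sides.

Back to the saddle point, for the shifts, in the same order. With B3LYP-D3(BJ)/def2-SVP as the reference, PBE0-D3(BJ)/def2-TZVP//B3LYP-D3(BJ)/def2-SVP gives a barrier, counted from the separated molecules, that is 1.4 kcal/mol lower, in electronic energy in the gas phase. I take the remaining level. With B3LYP-D3(BJ)/def2-SVP as the reference, ωB97X-D/6-311+G(d,p)//B3LYP-D3(BJ)/def2-SVP gives a barrier, counted from the separated molecules, that is 2.4 kcal/mol higher, in electronic energy in the gas phase.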